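The ring of atoms in which the bonds change closes across this reaction: `C/[N+:1]([O-:4])=[CH:3]/C#N.CC/[CH:6]=[N:5]/C>>CC[C@H:6]1[C@H:3](C#N)[N:1](C)[O:4][N:5]1C`. As drawn, from left to right, this step is a 1,3-dipolar cycloaddition of a nitrone to an imine. This way round is one of two ways in which these two partners could add; calculation alone does not settle which way such partners take in an experiment.

Which atoms make up that ring? At the saddle point the reacting atoms form a ring of five: C3, N1 and O4 from the nitrone, N5 and C6 from the imine. Its shape is endo.

Which bonds must change on the way across? The drawing settles that. C3-C6 forms and O4-N5 forms, and these two new bonds close the ring of the product. C3-N1 drops to a single bond, and C6-N5 drops to a single bond. C3 carries the cyano group, C6 carries the ethyl group, and N1 and N5 each carry a methyl group. The nitrone has a positive formal charge on N1 and a negative one on O4, and the product as drawn has no formal charges.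

Where do the structures come from? The saddle point and the minima on both sides were optimised at B3LYP-D3(BJ)/def2-SVP in the gas phase. Every other level here is a single point on those structures.

That leaves the questions still open. How high is the barrier at the geometry's own level, and what is the reaction energy there? How far do both numbers differ at the other levels?

Energies come next, and unless the sentence names something else, read every energy as electronic energy at B3LYP-D3(BJ)/def2-SVP in the gas phase and every barrier as measured from the separated molecules. The climb to the saddle point comes out as a barrier of 21.9 kcal/mol above the separated molecules, in electronic energy at B3LYP-D3(BJ)/def2-SVP in the gas phase. The step as a whole comes with a reaction energy of 5.2 kcal/mol between the separate, relaxed molecules of the two sides, in electronic energy at B3LYP-D3(BJ)/def2-SVP in the gas phase.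

What does another basis set give with the functional kept? The level to ask is B3LYP-D3(BJ)/6-31G(d). The single point there yields a barrier of 20.8 kcal/mol above the separated molecules, in electronic energy at B3LYP-D3(BJ)/6-31G(d)//B3LYP-D3(BJ)/def2-SVP in the gas phase. For the two sides the calculation has a reaction energy of 3.0 kcal/mol between the separate, relaxed molecules of the two sides, in electronic energy at B3LYP-D3(BJ)/6-31G(d)//B3LYP-D3(BJ)/def2-SVP in the gas phase. With B3LYP-D3(BJ)/def2-SVP as the reference, B3LYP-D3(BJ)/6-31G(d)//B3LYP-D3(BJ)/def2-SVP gives a barrier, counted from the separated molecules, that is 1.1 kcal/mol lower, in electronic energy in the gas phase.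

What does another functional give with the basis set of the geometry kept? The level to ask now is PBE0-D3(BJ)/def2-SVP. Its single point yields a barrier of 20.1 kcal/mol above the separated molecules, in electronic energy at PBE0-D3(BJ)/def2-SVP//B3LYP-D3(BJ)/def2-SVP in the gas phase. The step here comes with a reaction energy of -1.3 kcal/mol between the separate, relaxed molecules of the two sides, in electronic energy at PBE0-D3(BJ)/def2-SVP//B3LYP-D3(BJ)/def2-SVP in the gas phase. With B3LYP-D3(BJ)/def2-SVP as the reference, PBE0-D3(BJ)/def2-SVP//B3LYP-D3(BJ)/def2-SVP gives a barrier, counted from the separated molecules, that is 1.8 kcal/mol lower, in electronic energy in the gas phase.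

One level remains, with that second functional and another basis set: PBE0-D3(BJ)/def2-TZVP. The saddle point there stands at a barrier of 24.0 kcal/mol above the separated molecules, in electronic energy at PBE0-D3(BJ)/def2-TZVP//B3LYP-D3(BJ)/def2-SVP in the gas phase. The two sides are separated by a reaction energy of 2.0 kcal/mol between the separate, relaxed molecules of the two sides, in electronic energy at PBE0-D3(BJ)/def2-TZVP//B3LYP-D3(BJ)/def2-SVP in the gas phase. With B3LYP-D3(BJ)/def2-SVP as the reference, PBE0-D3(BJ)/def2-TZVP//B3LYP-D3(BJ)/def2-SVP gives a barrier, counted from the separated molecules, that is 2.1 kcal/mol higher, in electronic energy in the gas phase.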